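`[N-:2]=[N+:9]=[O:5].COC(OC)[CH:6]=[C:7](C)C`

Two bonds have to be made: O5-C6 and N2-C7. I write the reaction down so that every label has its atom: `[N-:2]=[N+:9]=[O:5].COC(OC)[CH:6]=[C:7](C)C>>COC(OC)[C@H:6]1[O:5][N:9]=[N:2][C:7]1(C)C`. As drawn, from left to right, this step is a 1,3-dipolar cycloaddition of nitrous oxide to an alkene.

I take the partners one at a time. In `[N-:2]=[N+:9]=[O:5]`, the chain runs N2, N9, O5. N9 stands in the middle and carries the positive formal charge. N2 carries the negative formal charge. O5 is the oxygen end, N2 the nitrogen end. In `COC([CH:6]=[C:7](C)C)OC`, C6 and C7 are joined by the double bond. C6 carries one hydrogen and a carbon with two methoxy groups. C7 carries two methyl groups. So the oxygen end goes to C6 and the nitrogen end goes to C7. In the drawing, O5-N9 drops to a single bond. C6-C7 drops to a single bond. The product has a ring of five atoms. I go round it: O5, N9, N2, C7, C6, then back to O5. C6 keeps its hydrogen and its carbon with two methoxy groups, and C7 keeps its two methyl groups.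

Before I walk the path I fix my terms. Unless the sentence names something else, read every energy as electronic energy at B3LYP-D3(BJ)/def2-SVP in the gas phase and every barrier as measured from the complex of the two partners. The bond orders are of Wiberg's kind, in the IAO basis and the charges are IAO charges.

I start at the reactant end and watch two pairs of atoms: O5 with C6, and N2 with C7. Once 2% of the stretch of the path in which the bonds change lies behind, the electronic energy at B3LYP-D3(BJ)/def2-SVP in the gas phase has come to 16.7 kcal/mol above the complex of the two partners; O5-C6 measures 2.46 Å (bond order 0.05), N2-C7 measures 2.44 Å (0.06).

Where does the transition state lie? The transition state is reached at 44% of the stretch of the path in which the bonds change.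

How high is that point? The calculation gives a barrier of 29.5 kcal/mol at B3LYP-D3(BJ)/def2-SVP in the gas phase, in electronic energy, above the complex of the two partners. Beside it stands a barrier of 33.8 kcal/mol at ωB97M-V/def2-TZVP//B3LYP-D3(BJ)/def2-SVP in the gas phase, in electronic energy, above the complex of the two partners.

How far have the bond changes come at that point? Judged by how far the bond changes have come, the transition state is early. The path has a single stage.

Now I look at O5 and C6 again, and at N2 and C7. Once 75% of the stretch of the path in which the bonds change lies behind, the electronic energy at B3LYP-D3(BJ)/def2-SVP in the gas phase has come to 17.9 kcal/mol above the complex of the two partners; O5-C6 measures 1.81 Å (bond order 0.67), N2-C7 measures 1.71 Å (0.78). At 75% of that stretch the path is not yet at its end: the energy there lies 21.5 kcal/mol above the minimum at the product end of the path. The step comes with a -3.6 kcal/mol reaction energy at B3LYP-D3(BJ)/def2-SVP in the gas phase, in electronic energy, between the minima at the two ends of the path.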